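Look at the two molecules before anything else. The diene `CCC[C:1]([CH:7]=[CH2:6])=[CH2:9]` carries a propyl chain on C1, and C1 is joined to C7; its two methylene ends are C6 and C9. The alkene `N#C/[CH:4]=[CH:8]/Cl` has a cyano group on C4 and a chlorine atom on C8, on opposite sides of the double bond.

Which bonds must change? Two bonds form, C6-C8 and C9-C4. C6-C7, C1-C9 and C8-C4 each drop to a single bond, and C7-C1 rises to a double bond. The product `CCCC1=CC[C@@H](Cl)[C@H](C#N)C1` is a cyclohexene with chlorine and the cyano group on neighbouring carbons. At the saddle point the reacting atoms form a ring of six atoms, and its shape is exo. That saddle point, and the minima on both sides of it, were optimised at B3LYP-D3(BJ)/def2-SVP in the gas phase; each further level is a single point on those geometries.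

Now you can ask what a paper never tells you by itself. How high is the barrier, and how far does the number depend on the level that is named beside it? You need a convention before any energy: unless something else is named, an energy here is an electronic energy at B3LYP-D3(BJ)/def2-SVP in the gas phase, and a barrier is counted from the separated molecules.

Take the shifts before the barriers. What does the single point with the same basis set do? In the calculation, set against B3LYP-D3(BJ)/def2-SVP, B3LYP/def2-SVP//B3LYP-D3(BJ)/def2-SVP raises the barrier, counted from the separated molecules, by 10.0 kcal/mol, both in electronic energy in the gas phase. And the remaining level? Here, set against B3LYP-D3(BJ)/def2-SVP, PBE0-D3(BJ)/def2-TZVP//B3LYP-D3(BJ)/def2-SVP raises the barrier, counted from the separated molecules, by 1.2 kcal/mol, both in electronic energy in the gas phase.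

Now the barriers themselves: on the geometries optimised at B3LYP-D3(BJ)/def2-SVP, the saddle point's and those of the minima on both sides, the barrier in electronic energy above the separated molecules in the gas phase comes to 12.3 kcal/mol at B3LYP-D3(BJ)/def2-SVP, 22.3 kcal/mol at B3LYP/def2-SVP and 13.5 kcal/mol at PBE0-D3(BJ)/def2-TZVP.

What about the reaction energy? The geometry's own level yields a reaction energy in electronic energy between the separate, relaxed molecules of the two sides at B3LYP-D3(BJ)/def2-SVP in the gas phase that comes to -49.1 kcal/mol. The next single point comes out with a reaction energy in electronic energy between the separate, relaxed molecules of the two sides at B3LYP/def2-SVP//B3LYP-D3(BJ)/def2-SVP in the gas phase that comes to -40.9 kcal/mol. For the third level the computed value is a reaction energy in electronic energy between the separate, relaxed molecules of the two sides at PBE0-D3(BJ)/def2-TZVP//B3LYP-D3(BJ)/def2-SVP in the gas phase that comes to -53.0 kcal/mol.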